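`CC(C)(C)[C:2](=[CH2:3])[CH2:1][N:5]=[N+:9]=[N-:4]`

The bond to be made is N4-C3 and the bond to be broken is N5-C1, in the reaction `CC(C)(C)[C:2](=[CH2:3])[CH2:1][N:5]=[N+:9]=[N-:4]>>CC(C)(C)[C:2]([CH2:3][N:4]=[N+:9]=[N-:5])=[CH2:1]`.

The step drawn here, read from left to right, is a [3,3]-sigmatropic shift of an allylic azide (Winstein rearrangement).

The molecules on the two sides of this step are the same, though atoms have changed places: the step is degenerate.

What is the molecule on the left? It is an allylic azide built on the three-carbon chain C1, C2, C3. C1 is a methylene group bonded to C2 and to N5. C2 carries a tert-butyl group and is double-bonded to C3, a methylene end with no other substituent. The azide chain runs N5, N9, N4: N9, at its centre, bears the formal positive charge, and N4, at its free end, bears the formal negative charge.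

Where do the nitrogen atoms stand on the right? N4 is the azide atom bonded to C3, and N5 is the free end of the chain, with the formal negative charge.

What becomes of the carbon-carbon bonds? C2-C3 drops to a single bond, and C1-C2 rises to a double bond. C1 is the methylene end of the molecule on the right.

A solvent model enters by single points alone, on the geometries optimised in the gas phase; the level is B3LYP-D3(BJ)/def2-SVP throughout, and the kind of energy is electronic; the zero of every barrier is the reactant at its lowest located minimum.

For this step a barrier of 24.8 kcal/mol in the gas phase stands beside one of 23.0 kcal/mol in a conductor-like polarizable continuum model of acetonitrile; that makes a shift of -1.8 kcal/mol.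

Looking at all 140 counted steps of this class, the shifts centre on a median of -1.7 kcal/mol, with eight of ten inside -2.6 kcal/mol to -0.7 kcal/mol; this step belongs to those counted and lies within that span.

When a further step of the class is taken up, its barrier in the gas phase less 1.7 kcal/mol stands for the one in the conductor-like model of acetonitrile; the margin on that is 1.0 kcal/mol, the span's greatest distance from the median; the margin speaks of the shift alone and leaves open whether the continuum model is right; at 1.0 kcal/mol the margin is over half of the median's 1.7 kcal/mol: the rule says which way the barrier shifts rather than how far.

Taking this step as the case, 24.8 kcal/mol less 1.7 kcal/mol is 23.1 kcal/mol; computed in the conductor-like model of acetonitrile, the barrier is 23.0 kcal/mol, a distance of 0.1 kcal/mol, inside the margin; had nothing been taken off, 1.8 kcal/mol would lie between the two.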